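In `C[C:6](C)([C:2](=[O:1])[O-:8])[C:9](c1ccc(C(F)(F)F)cc1)=[O:5]`, C6 carries two methyl groups and stands between the carboxylate carbon C2 and the ketone carbon C9. C9 also bears a benzene ring, and that ring has a trifluoromethyl group in the para position. The step as drawn is `C[C:6](C)([C:2](=[O:1])[O-:8])[C:9](c1ccc(C(F)(F)F)cc1)=[O:5]>>C[C:6](C)=[C:9](c1ccc(C(F)(F)F)cc1)[O-:5].[C:2](=[O:1])=[O:8]`.

The step drawn here, read from left to right, is a loss of carbon dioxide from a beta-keto carboxylate.

Which bonds change? C2-C6 breaks, and C2 leaves with O1 and O8 as carbon dioxide, while O8-C2 rises to a double bond. C6-C9 rises to a double bond as well, C9-O5 drops to a single bond, and O5 takes up the negative charge. No proton moves in this step.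

What might this cost? The forecaster reasoned that the aryl ring would stabilise the charge arriving on O5. It reasoned that the trifluoromethyl group would add to that help. From these structures one would expect the transition state to carry part of the charge on O5 already and to profit from that help. The forecaster expected carbon dioxide to be a very stable fragment that would keep the cost of breaking C2-C6 in check. It expected a downhill reaction as well, because a stable gas and a stabilised enolate should form from the reactant.

How high is the climb? The setting, unless another is named: electronic energy, ωB97M-V/def2-TZVP//B3LYP-D3(BJ)/ma-def2-SVP (with p functions on hydrogen), a conductor-like polarizable continuum model of water, with a barrier measured from the reactant at its lowest located minimum; the geometries were optimised in that medium too. The calculation finds a barrier of 25.3 kcal/mol in electronic energy above the reactant at its lowest located minimum at ωB97M-V/def2-TZVP//B3LYP-D3(BJ)/ma-def2-SVP (with p functions on hydrogen) in a conductor-like polarizable continuum model of water. Turning to this height, the blind forecast of 20.0 kcal/mol for the barrier in electronic energy above the reactant at its lowest located minimum at ωB97M-V/def2-TZVP//B3LYP-D3(BJ)/ma-def2-SVP (with p functions on hydrogen) in a conductor-like polarizable continuum model of water was 5.3 kcal/mol too low.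

From where is it counted? The path has a starting point of its own, and from there the count comes to a barrier of 25.2 kcal/mol in electronic energy above the minimum at the reactant end of the path at ωB97M-V/def2-TZVP//B3LYP-D3(BJ)/ma-def2-SVP (with p functions on hydrogen) in a conductor-like polarizable continuum model of water.

How does the climb vary with the level of theory? One set of structures, the saddle point and the minima on both sides as optimised at B3LYP-D3(BJ)/ma-def2-SVP (with p functions on hydrogen), gives a barrier in electronic energy above the reactant at its lowest located minimum in a conductor-like polarizable continuum model of water of 23.1 kcal/mol at B3LYP-D3(BJ)/ma-def2-SVP (with p functions on hydrogen), 24.4 kcal/mol at M06-2X/def2-TZVP, 22.4 kcal/mol at PBE0-D3(BJ)/def2-TZVP, 23.8 kcal/mol at ωB97X-D/def2-TZVP and 25.3 kcal/mol at ωB97M-V/def2-TZVP.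

Where does the step lead? The path ends with a 22.6 kcal/mol reaction energy in electronic energy between the minima at the two ends of the path at ωB97M-V/def2-TZVP//B3LYP-D3(BJ)/ma-def2-SVP (with p functions on hydrogen) in a conductor-like polarizable continuum model of water. The geometry's own level yields a 22.1 kcal/mol reaction energy in electronic energy between the minima at the two ends of the path at B3LYP-D3(BJ)/ma-def2-SVP (with p functions on hydrogen) in a conductor-like polarizable continuum model of water. Full separation brings a 26.2 kcal/mol reaction energy in electronic energy between the separate, relaxed molecules of the two sides at ωB97M-V/def2-TZVP//B3LYP-D3(BJ)/ma-def2-SVP (with p functions on hydrogen) in a conductor-like polarizable continuum model of water. The blind forecast of -5.0 kcal/mol for the reaction energy in electronic energy between the separate, relaxed molecules of the two sides at ωB97M-V/def2-TZVP//B3LYP-D3(BJ)/ma-def2-SVP (with p functions on hydrogen) in a conductor-like polarizable continuum model of water was 31.2 kcal/mol too low.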